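`CC[N+:9](=[CH2:4])[O-:2].C[C:5]#[CH:1]`

One group separates these two reactions, and it sits on N9: `C=[N+]([O-])CC` carries an ethyl group there, while `C=[N+]([O-])CC(=O)OC` carries a (methoxycarbonyl)methyl group in its place. The partner is `C#CC` in both cases.

Where does that group stand relative to the reacting atoms? Draw the reaction and you will see: `COC(=O)C[N+:9](=[CH2:4])[O-:2].C[C:5]#[CH:1]>>COC(=O)C[N:9]1[CH2:4][CH:1]=[C:5](C)[O:2]1`. Two bonds form, C4-C1 and O2-C5, and they close a five-membered ring made of N9, C4, C1, C5 and O2. N9 belongs to that ring and keeps the same three neighbours from start to finish. C4-N9 drops to a single bond. C1-C5 is drawn triple in the reactant and double in the product. The varied group therefore hangs on a reacting atom that makes no new bond, and N9 links it directly to C4 and O2, the two atoms that take up new partners on that side.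

That leaves you with two open questions. What does this swap do to the barrier? And what do the two new bonds look like at each transition state?

Take the energies now. The level is ωB97M-V/def2-TZVP//B3LYP-D3(BJ)/def2-SVP in the gas phase and the energies are given in electronic energy, unless something else is named; a barrier is counted from the separated molecules. What does the swap do? Going from the ethyl member to the (methoxycarbonyl)methyl member lowers the barrier in electronic energy above the separated molecules at ωB97M-V/def2-TZVP//B3LYP-D3(BJ)/def2-SVP in the gas phase by 2.8 kcal/mol, from 13.7 kcal/mol to 10.9 kcal/mol.

Now turn to the transition states, where the five reacting atoms form a ring in each member. By bond order is meant the Wiberg bond order in the IAO basis, at B3LYP-D3(BJ)/def2-SVP. Where on the path does the saddle point lie? The transition state is early in both members. Next you ask about the new bonds, taking C4-C1, then O2-C5, then the balance between them. The two members are about the same in the mean share of their change in bond order that the two forming bonds have made, the share of its change in bond order that C4-C1 has made, the share of its change in bond order that O2-C5 has made and the synchronicity, all at the transition state.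

Where does the step end? Each reaction arrives at its ring, `CCN1CC=C(C)O1` for the ethyl group and `COC(=O)CN1CC=C(C)O1` for the (methoxycarbonyl)methyl group. For the energy of that whole step, the reaction energy in electronic energy between the separate, relaxed molecules of the two sides at ωB97M-V/def2-TZVP//B3LYP-D3(BJ)/def2-SVP in the gas phase for the (methoxycarbonyl)methyl member, -54.6 kcal/mol, is lower than that for the ethyl member, -51.5 kcal/mol.

One comparison remains, and you can weigh it yourself against the barriers you met above. The barrier in electronic energy above the separated molecules at B3LYP-D3(BJ)/def2-SVP in the gas phase for the (methoxycarbonyl)methyl member, 5.5 kcal/mol, is lower than that for the ethyl member, 8.8 kcal/mol.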